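`C/[CH:3]=[CH:9]/[CH:6]=[CH:2]/C#N.C[C:7]#[C:1]C#N`

Question: how high is the barrier of the step below, and on what does that figure depend?

Answer: on the four-carbon chain C3, C9, C6, C2 a methyl group sits on C3 and a cyano group on C2; on the alkyne a methyl group sits on C7 and a cyano group on C1. The step as drawn is `C/[CH:3]=[CH:9]/[CH:6]=[CH:2]/C#N.C[C:7]#[C:1]C#N>>C[C@H:3]1[CH:9]=[CH:6][C@@H:2](C#N)[C:1](C#N)=[C:7]1C`. The step drawn here, read from left to right, is a Diels-Alder reaction with an alkyne as the dienophile. C3-C7 and C2-C1 form, so a six-membered ring closes. C9-C6 rises to a double bond, C3-C9 and C6-C2 drop to single bonds, and C7-C1 drops to a double bond.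

From these groups the forecaster reasoned that both partners were pulled in the same electron-poor direction and that the polar bias would be weak. It judged that neither forming bond would offer a strongly stabilizing charge match. It concluded that the barrier would lie above that of a typical activated diene with an electron-poor alkyne. For the reaction energy the forecaster reasoned that two pi bonds would be traded for two sigma bonds. It expected the cyano group on C1 to stay conjugated with the new ring alkene and the cyano group on C2 to lose its conjugation. The ring closure was expected to run downhill on balance.

Here the level is ωB97M-V/def2-TZVP//B3LYP-D3(BJ)/def2-SVP in the gas phase, energies are told in electronic energy and a barrier is measured from the separated molecules, save where something else is named. The calculation arrives at a barrier that comes to 27.9 kcal/mol above the separated molecules, in electronic energy at ωB97M-V/def2-TZVP//B3LYP-D3(BJ)/def2-SVP in the gas phase. As for the height of the climb, the blind forecast of 29.0 kcal/mol for the barrier in electronic energy above the separated molecules at ωB97M-V/def2-TZVP//B3LYP-D3(BJ)/def2-SVP in the gas phase was 1.1 kcal/mol too high, which counts as a hit.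

The first thing to vary is the starting point of the count. The two partners also form a complex, and from that minimum the saddle point stands at a barrier that comes to 31.4 kcal/mol above the complex of the two partners, in electronic energy at ωB97M-V/def2-TZVP//B3LYP-D3(BJ)/def2-SVP in the gas phase. On the geometry's own level, counted from the complex of the two partners the barrier in electronic energy at B3LYP-D3(BJ)/def2-SVP in the gas phase is 5.6 kcal/mol higher than counted from the separated molecules. Keep basis-set superposition in mind: with a double-zeta basis, partners that sit close use each other's basis functions, so the complex and the saddle point both come out a few kcal/mol too low relative to the separated molecules.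

The second thing to vary is the level of theory, with the structures held fixed. Level after level on the same structures (the saddle point and the minima on both sides, from B3LYP-D3(BJ)/def2-SVP), the barrier in electronic energy above the separated molecules in the gas phase reads 21.9 kcal/mol at B3LYP-D3(BJ)/def2-SVP, 24.9 kcal/mol at M06-2X/6-31G(d), 26.4 kcal/mol at ωB97X-D/def2-SVP, 29.3 kcal/mol at ωB97X-D/def2-TZVP and 27.9 kcal/mol at ωB97M-V/def2-TZVP. Taken one at a time, set against B3LYP-D3(BJ)/def2-SVP, M06-2X/6-31G(d)//B3LYP-D3(BJ)/def2-SVP raises the barrier, counted from the separated molecules, by 3.0 kcal/mol; both barriers are in electronic energy in the gas phase. Next in the series, set against B3LYP-D3(BJ)/def2-SVP, ωB97X-D/def2-SVP//B3LYP-D3(BJ)/def2-SVP raises the barrier, counted from the separated molecules, by 4.5 kcal/mol; both barriers are in electronic energy in the gas phase. Third of these comparisons, set against B3LYP-D3(BJ)/def2-SVP, ωB97X-D/def2-TZVP//B3LYP-D3(BJ)/def2-SVP raises the barrier, counted from the separated molecules, by 7.4 kcal/mol; both barriers are in electronic energy in the gas phase.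

The medium is the third thing to vary. Going from the gas phase to a conductor-like polarizable continuum model of acetonitrile at B3LYP-D3(BJ)/def2-SVP, in electronic energy, lowers the barrier, counted from the separated molecules, by 1.6 kcal/mol; going from the gas phase to the SMD (solvation model based on density) continuum model of acetonitrile at B3LYP-D3(BJ)/def2-SVP, in electronic energy, lowers the barrier, counted from the separated molecules, by 1.2 kcal/mol. For the second solvent, going from the gas phase to a conductor-like polarizable continuum model of toluene at B3LYP-D3(BJ)/def2-SVP, in electronic energy, moves the barrier, counted from the separated molecules, by 0.6 kcal/mol: the two values count as about the same. The other model of that solvent adds this: going from the gas phase to the SMD (solvation model based on density) continuum model of toluene at B3LYP-D3(BJ)/def2-SVP, in electronic energy, moves the barrier, counted from the separated molecules, by 0.9 kcal/mol: the two values count as about the same.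

The path leads on to the product. The step has a reaction energy of -51.3 kcal/mol between the minima at the two ends of the path, in electronic energy at ωB97M-V/def2-TZVP//B3LYP-D3(BJ)/def2-SVP in the gas phase. The geometry's own level gives a reaction energy of -45.2 kcal/mol between the minima at the two ends of the path, in electronic energy at B3LYP-D3(BJ)/def2-SVP in the gas phase. The two sides show a reaction energy of -54.7 kcal/mol between the separate, relaxed molecules of the two sides, in electronic energy at ωB97M-V/def2-TZVP//B3LYP-D3(BJ)/def2-SVP in the gas phase. The blind forecast of -44.0 kcal/mol for the reaction energy in electronic energy between the separate, relaxed molecules of the two sides at ωB97M-V/def2-TZVP//B3LYP-D3(BJ)/def2-SVP in the gas phase was 10.7 kcal/mol too high.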